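Let us start with what the forecaster could see, and what was hidden from it. It saw the drawn structures, the list of bonds that change, and the question. It saw no energy, no length, no bond order. You are in the same position for the moment, so look at the reaction with me: `O=C1C[C:1]2(C1)[O:8][CH2:3]2>>O=C1C[CH:1]([O+:8]=[CH-:3])C1`.

What does the drawing tell you? The reactant `O=C1C[C:1]2([CH2:3][O:8]2)C1` has a three-membered ring of C1, C3 and O8. That ring shares the atom C1 with a four-membered ring that carries a ketone. In the product `[CH-:3]=[O+:8][CH:1]1CC(=O)C1` the three-membered ring is gone. C1-C3 breaks. C3-H3 breaks, and C1-H3 forms, so H3 moves from one carbon to its neighbour. O8 stays on C1 and is drawn with a double bond to C3, with a formal positive charge on O8 and a formal negative charge on C3. Which atoms make up the reacting ring at the saddle point? C1, C3 and H3, a ring of three atoms.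

Now the forecast. The forecaster reasoned that nothing in the molecule would steady the charge-separated product. It thought that the ketone could not conjugate with the carbanion. It also held that the gas phase would offer such a product no help. The step should therefore be strongly uphill, the forecaster argued, and the saddle point should then lie close to the product side. On that reading one would expect C1-C3 to be stretched a long way and H3 to be already close to C1. For the height, the forecaster judged that a hydrogen shift across a breaking bond would be costly in itself. It reasoned that building a carbanion next to a cationic oxygen would add to that cost. It expected no cationic centre to pull the hydrogen over.

What does the calculation give for the geometry? The saddle point shows 1.18 Å for C1-H3 and 1.57 Å for C3-H3 and 1.87 Å for C1-C3 at the transition state. For reference, the path starts with C1-C3 measuring 1.46 Å at the reactant end of the path and C3-H3 measuring 1.10 Å, and it finishes with C1-H3 measuring 1.10 Å at the product end of the path.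

How far have the bonds come? A word on the scales: charges are IAO charges and bond orders are Wiberg bond orders in the IAO basis, at B3LYP-D3(BJ)/def2-SVP. On those scales, on average the three forming and breaking bonds stand at 72% of their change in bond order at the transition state. Bond by bond, C1-H3 stands at 71% of its change in bond order, and C1-C3 stands at 68% of its change in bond order. As for the course of the change, along the path the bonds change in one stage.

Now you need energies, and a convention for them: unless something else is named, an energy here is an electronic energy at M06-2X/def2-TZVP on geometries from B3LYP-D3(BJ)/def2-SVP in the gas phase, and a barrier is counted from the minimum at the reactant end of the path. The calculation gives a reaction energy of 49.0 kcal/mol in electronic energy between the minima at the two ends of the path at M06-2X/def2-TZVP//B3LYP-D3(BJ)/def2-SVP in the gas phase. How high is the climb? The calculation gives a barrier of 81.3 kcal/mol in electronic energy above the minimum at the reactant end of the path at M06-2X/def2-TZVP//B3LYP-D3(BJ)/def2-SVP in the gas phase. Does the choice of functional matter here? The answer is that on this one geometry the barrier in electronic energy above the minimum at the reactant end of the path in the gas phase comes to 81.7 kcal/mol at B3LYP-D3(BJ)/def2-SVP, 79.7 kcal/mol at ωB97M-V/def2-TZVP and 81.3 kcal/mol at M06-2X/def2-TZVP.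

That leaves the guesses, one at a time. On the place of the saddle point along the path, the blind forecast that the transition state would be late holds: the saddle point is late. On the new bond to hydrogen, the blind forecast of 1.30 Å for C1-H3 at the transition state came out 0.12 Å too long, which counts as a hit. On the opening ring bond, the forecast of 2.05 Å for C1-C3 came out 0.18 Å too long. On the height, the blind forecast of 58.0 kcal/mol for the barrier in electronic energy above the minimum at the reactant end of the path at M06-2X/def2-TZVP//B3LYP-D3(BJ)/def2-SVP in the gas phase came out 23.3 kcal/mol too low.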